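The tert-butyl member is drawn as `CC(C)(C)[N:4]=[N+:9]=[N-:6].C1[CH:3]=[CH:7]1>>CC(C)(C)[N:4]1[N:9]=[N:6][C@@H:7]2C[C@H:3]12`, and the trimethylsilyl member as `C[Si](C)(C)[N:4]=[N+:9]=[N-:6].C1[CH:3]=[CH:7]1>>C[Si](C)(C)[N:4]1[N:9]=[N:6][C@@H:7]2C[C@H:3]12`. Taken from left to right as drawn, each of the two reactions is a 1,3-dipolar cycloaddition of an azide to an alkene.

The single change between the two reactions is the group on N4: a tert-butyl group in the tert-butyl member, a trimethylsilyl group in the trimethylsilyl member. The left-hand side of each member holds two separate molecules. One is the azide, a chain of the three nitrogen atoms N4, N9 and N6, with a formal positive charge on N9 and a formal negative charge on N6. The other is cyclopropene, a three-membered carbon ring with C3 and C7 joined by a double bond and a methylene carbon as its third ring atom. The right-hand side of each member holds one molecule with no formal charges: a five-membered ring of N4, N9, N6, C7 and C3, fused at C3-C7 to the three-membered ring. Two bonds form, N4-C3 and N6-C7. No bond breaks. C3-C7 drops to a single bond. N4-N9 drops to a single bond. On each side the changed group is bonded directly to N4, an atom whose bonds change; on the right-hand side N4 is a ring nitrogen bonded to C3 and N9.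

Either member's reaction energy is a difference between the separate, relaxed molecules of the two sides: right-hand side less left-hand side; lower means more negative or less positive, and a lower member is named only where the two differ by more than 1.0 kcal/mol; the level B3LYP-D3(BJ)/def2-SVP and electronic energy are common to the four reaction energies; the four numbers rest on the structures optimised in the gas phase. For the reaction energy in the gas phase the calculation returns -52.2 kcal/mol for the tert-butyl member and -47.7 kcal/mol for the trimethylsilyl member: a difference of 4.5 kcal/mol, and the tert-butyl member lies lower. In a conductor-like polarizable continuum model of toluene, -53.2 kcal/mol is computed as the reaction energy of the tert-butyl member, -48.5 kcal/mol as that of the trimethylsilyl member, so that the tert-butyl member lies 4.7 kcal/mol lower. Run the trimethylsilyl member's reaction forwards and the tert-butyl member's backwards, on paper: the energy of that exchange is the trimethylsilyl member's reaction energy less the tert-butyl member's. From the gas phase to the conductor-like model of toluene, -1.0 kcal/mol is the shift of the tert-butyl member's reaction energy and -0.8 kcal/mol that of the trimethylsilyl member's; that takes the difference from +4.5 kcal/mol to +4.7 kcal/mol: a change of 0.2 kcal/mol. In this class, where 837 pairs of 758 reactions are counted, a pair's difference changes by a median of 0.3 kcal/mol, against 0.5 kcal/mol for a reaction energy alone, both as sizes; in eight pairs out of ten the change is 0.7 kcal/mol or less; a lower member is named in the gas phase in 574 pairs; in the conductor-like model of toluene that member stays lower in 541, gives way in none, and the call is too close in 33; the pairs counted for the class include this pair. Looking ahead to the next pair of this class, estimate the difference in the conductor-like model of toluene by the one in the gas phase; eight times out of ten the two lie within 0.7 kcal/mol; in 541 of the 574 ranked pairs the lower member stays the same; for a single reaction energy the median shift is 0.5 kcal/mol: above a difference's 0.3 kcal/mol, yet under twice that; whether the continuum model is right in itself, these counts do not say. Held against that rule, this pair's difference changes by 0.2 kcal/mol, within the rule's 0.7 kcal/mol; the tert-butyl member stays the lower member, in the gas phase and in the conductor-like model of toluene.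

How often such an estimate holds was counted on some computed cases of the class; for further cases it may hold less often.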